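How far can the median of a class stand in for one of its members? A case with a plain skeleton lets us put the question and see what comes back.

The starting material is `CCC(C)(C)NCO`, with labels `C[CH2:7][C:2](C)(C)[NH:4][CH2:3]O`. C2 is a carbon with four heavy neighbours: two methyl groups, the ethyl carbon C7 and the nitrogen N4. On the other side of N4 sits C3, which carries a hydroxyl group and the hydrogen H3. The products are `C[C-:2](C)/[NH+:4]=[CH:3]\O` and ethane, `C[CH3:7]`. Reading one side against the other, the ethyl group must leave C2, so C2-C7 breaks. H3 must leave its carbon, so C3-H3 breaks. The ethyl carbon picks that hydrogen up, so C7-H3 forms. What stays behind is drawn with a negative formal charge on C2, a positive one on N4 and a double bond from N4 to C3. One molecule goes in and two come out.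

What places this reaction with others of its kind?

The members of the class share this much: C7-H3 forms, C2-C7 and C3-H3 break, and C2-N4 changes its bond order, from one reactant molecule, in the RGD1 data set, computed anew at B3LYP-D3(BJ)/def2-SVP. Nothing else is shared by rule. The numbers of the class are counted over 43 of the reactions of this class from the RGD1 data set that we have computed anew, each with a path of our own that joins its two ends.

Before any energy is quoted, the convention: barriers are counted from the minimum at the reactant end of the path; unless something else is named they are given in electronic energy, in the gas phase, at ωB97M-V/def2-TZVP//B3LYP-D3(BJ)/def2-SVP. How close does such a card come when it is tried on its own entries? The test over them gives a mean absolute error of 5.2 kcal/mol for the card's own estimate of the barrier in electronic energy (the median of the other members), each member left out in turn.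

Now the anchor itself. The collected calculations show a median barrier of the class of 83.9 kcal/mol in electronic energy above the minimum at the reactant end of the path. Toward the bottom of the spread stands a 10th-percentile barrier of the class of 74.2 kcal/mol.

What does that say for our amino alcohol? Here the class card's estimate of 83.9 kcal/mol for the barrier in electronic energy above the minimum at the reactant end of the path at ωB97M-V/def2-TZVP//B3LYP-D3(BJ)/def2-SVP in the gas phase, made without this reaction, came out 3.5 kcal/mol too low.

For the reaction itself, the computed path has an 87.4 kcal/mol barrier in electronic energy above the minimum at the reactant end of the path at ωB97M-V/def2-TZVP//B3LYP-D3(BJ)/def2-SVP in the gas phase. Ethane and its charged partner lie at a reaction energy of 57.1 kcal/mol in electronic energy between the minima at the two ends of the path at ωB97M-V/def2-TZVP//B3LYP-D3(BJ)/def2-SVP in the gas phase.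

Where along the way does the saddle point lie? By the computed path, the transition state is central. To speak of how far a bond has changed, one more convention is needed: by bond order is meant the Wiberg bond order in the IAO basis, at B3LYP-D3(BJ)/def2-SVP. Of the two bonds that break, C2-C7 is further along than C3-H3 at the transition state.

The lengths are left. How wide is the gap between C2 and the departing ethyl carbon at such saddle points? The collected structures have a median C2-C7 length of 2.60 Å at the transition states of the class, with a 10th-percentile C2-C7 length of 2.18 Å. For the hydrogen in flight they have a 90th-percentile C7-H3 length of 1.53 Å and a 10th-percentile C3-H3 length of 1.31 Å.

The same test can be put bond by bond. For the carbon-carbon bond, the class card's estimate of 2.60 Å for C2-C7 at the transition state, made without this reaction, came out 0.07 Å too short. For the new bond to hydrogen, the class card's estimate of 1.47 Å for C7-H3 at the transition state, made without this reaction, came out 0.02 Å too short. For the old bond to hydrogen, the class card's estimate of 1.36 Å for C3-H3 at the transition state, made without this reaction, came out 0.06 Å too long. The optimised saddle point of this reaction has lengths of 1.49 Å for C7-H3 and 2.67 Å for C2-C7 and 1.30 Å for C3-H3 at the transition state.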